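Reading `CCCC(C)(C)[C:9]#[CH:2].Cl[B:7](Cl)[Cl:4]>>CCCC(C)(C)/[C:9](=[CH:2]/[Cl:4])[B:7](Cl)Cl` for the groups at the reacting atoms: C9 is the internal alkyne carbon and carries a quaternary carbon with two methyl groups and a propyl chain, while C2 is the terminal alkyne carbon and carries one hydrogen. As drawn, from left to right, this step is a haloboration of an alkyne, boron and the halogen adding to one side over four centres. The left side holds two molecules. One is the terminal alkyne, with eight carbons in all. The other is boron trichloride, in which B7 is bonded to three chlorines, Cl4 among them. The right side holds a single molecule, a chloroalkene that carries a dichloroboryl group. No atom on either side carries a formal charge. Two bonds are new on the right: C9-B7 forms at the carbon with the quaternary group, and C2-Cl4 forms at the carbon with the hydrogen. One bond is gone: B7-Cl4 breaks. B7 has three bonds on both sides, with C9-B7 standing in the place of B7-Cl4. The triple bond C9-C2 drops to a double bond. On that double bond, B7 and Cl4 are drawn cis to each other, which places the alkyl group on C9 trans to Cl4. For both reaction energies the reactant side's energy is taken off the product side's: a difference between the separate, relaxed molecules of the two sides; throughout this class two molecules become one; the geometries, the harmonic frequencies and the energies all come from one level, B3LYP-D3(BJ)/def2-SVP in the gas phase. This step has an electronic reaction energy of -19.2 kcal/mol; with zero-point energy it stands at -16.5 kcal/mol: a correction of +2.7 kcal/mol. Every vibration keeps some energy even at absolute zero, its zero-point energy; where two molecules join, part of their translation and rotation turns into new vibrations, which add to the product side's zero-point energy. Across all classes, over 22,029 computed steps in which two molecules become one (none larger than 28 non-hydrogen atoms), the correction has a median of +4.5 kcal/mol, and four in five lie between +3.4 kcal/mol and +5.6 kcal/mol; so a step of no known class is estimated by its electronic reaction energy plus 4.5 kcal/mol, with 1.1 kcal/mol as the margin. That margin comes from the classes counted, most of them cycloadditions, and holds less often outside them. Among 62 counted steps of this class the median correction is +2.7 kcal/mol; +2.4 kcal/mol to +3.1 kcal/mol holds four in five; this step's own correction lies inside that range. The reaction energy with zero-point energy of a further step of this class is estimated by its electronic reaction energy plus 2.7 kcal/mol, the margin being 0.4 kcal/mol, as far as that range reaches from the median; neither margin says how accurate a reaction energy is at this level: each measures the spread of the correction. This step by the coarser rule: -14.7 kcal/mol, against -16.5 kcal/mol from the calculation, a gap of 1.8 kcal/mol, outside that rule's margin of 1.1 kcal/mol. With the class's median, -19.2 kcal/mol plus 2.7 kcal/mol, the estimate for this step, -16.5 kcal/mol, meets the computed value to the tenth; of the two the class's rule lands nearer.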